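`CS[C:9](=[S:8])[O:1][CH2:7][CH2:3]c1ccccc1F`

Reading the drawing: the left side is a single molecule, with a methylsulfanyl group and a thiocarbonyl sulfur S8 on C9, O1 linking C9 to a two-carbon chain, and a fluorophenyl ring on C3, its fluorine ortho to that chain: `CS[C:9](=[S:8])[O:1][CH2:7][CH2:3]c1ccccc1F>>CS[C:9]([SH:8])=[O:1].Fc1ccccc1[CH:3]=[CH2:7]`.

As drawn, from left to right, this step is a Chugaev elimination.

The reactant is a dithiocarbonate ester of an arylethyl alcohol. C7 is the methylene carbon on O1, and C3 is the benzylic carbon that carries H3. The product side holds two molecules. One is the sulfur acid of the former ester group: C9 bears a carbonyl oxygen O1 and a thiol sulfur S8, and the methylsulfanyl group stands on the same carbon. The other is a fluorostyrene, whose vinyl group is made up of C3 and C7. The one new bond drawn is H3-S8, with H3 taken from carbon to sulfur. H3-C3 breaks, and C7-O1 breaks, which parts the ester oxygen from the chain. C3-C7 rises to a double bond, O1-C9 rises to a double bond, and C9-S8 drops to a single bond. At the transition state, H3, S8, C9, O1, C7 and C3 form a ring of six atoms.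

Both reaction energies are taken between the separate, relaxed molecules of the two sides, the reactant side's energy being taken off the product side's; everything here is at B3LYP-D3(BJ)/def2-SVP in the gas phase, the geometries and harmonic frequencies too; in this class one molecule becomes two; 298.15 K, every species an ideal gas at 1 atm. For this step the calculation gives a reaction energy of 14.9 kcal/mol in electronic energy and of -4.0 kcal/mol in free energy: its correction is -18.9 kcal/mol. The entropy term alone comes to -14.4 kcal/mol: two molecules move and turn freely where one did, and what was vibration is now free motion; zero-point energy and thermal enthalpy make up the other -4.5 kcal/mol of the correction. Over 8,144 computed steps of every class in which one molecule becomes two (up to 24 non-hydrogen atoms), the corrections have their median at -15.1 kcal/mol; -17.1 kcal/mol to -13.3 kcal/mol holds four in five; where no class is known, take 15.1 kcal/mol off the electronic reaction energy and keep a margin of 2.0 kcal/mol. The margin is too narrow for some kinds of splitting, though, which take off about 18 kcal/mol. Among 152 counted steps of this class the median correction is -18.1 kcal/mol; -19.3 kcal/mol to -17.2 kcal/mol holds four in five; the step told here stands inside that range. The reaction energy in free energy of a further step of this class is estimated by its electronic reaction energy less 18.1 kcal/mol, the margin being 1.2 kcal/mol, that range's farthest reach from its median; a margin here is on the correction alone, not on the reaction energy's own accuracy. On this step, by the count of molecules alone, 14.9 kcal/mol less 15.1 kcal/mol gives -0.2 kcal/mol, 3.8 kcal/mol from the computed -4.0 kcal/mol: outside the count's margin of 2.0 kcal/mol. With the class known, 14.9 kcal/mol less 18.1 kcal/mol comes to -3.2 kcal/mol, which leaves 0.8 kcal/mol to the computed -4.0 kcal/mol, inside the class's margin of 1.2 kcal/mol; the nearer estimate is the class's.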